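`O=[C:4]=[CH:5]F.CC(C)C=[C:6]=[O:8]`

Two bonds have to be made in this step: C5-C6 forms and C4-O8 forms. Of the bonds already there, C5-C4 drops to a single bond and C6-O8 drops to a single bond. `O=[C:4]=[CH:5]F` brings C4 and C5, with C5 carrying the fluorine and a hydrogen; `CC(C)C=[C:6]=[O:8]` brings C6 and O8, with the isopropyl group on the carbon next to C6. In the drawn product `CC(C)/C=[C:6]1\[O:8][C:4](=O)[C@H:5]1F` a four-membered ring contains C4, C5, C6 and O8. C4 keeps its own carbonyl oxygen, and C6 keeps a double bond, outside the ring, to the carbon bearing the isopropyl group. As drawn, from left to right, this step is a [2+2] cycloaddition of two ketenes to a 4-alkylidene beta-lactone (the diketene type).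

The saddle point of this step and the minima on both sides were optimised at B3LYP-D3(BJ)/def2-SVP, and every other level in this discussion is a single point on those geometries. Three questions are open. How high is the barrier at the geometry's own level? What does each of the other levels give for the very same saddle point? And by how much, and in which direction, does each of them stand apart from the geometry's own level?

Unless something else is named, an energy here is an electronic energy at B3LYP-D3(BJ)/def2-SVP in the gas phase, and a barrier is counted from the separated molecules. For the saddle point, the calculation finds a 12.7 kcal/mol barrier in electronic energy above the separated molecules at B3LYP-D3(BJ)/def2-SVP in the gas phase. The single points come one functional after another and one basis set after another. The opening single point gives a 14.6 kcal/mol barrier in electronic energy above the separated molecules at B3LYP/6-31G(d)//B3LYP-D3(BJ)/def2-SVP in the gas phase. The next one yields a 14.0 kcal/mol barrier in electronic energy above the separated molecules at B3LYP-D3(BJ)/def2-TZVP//B3LYP-D3(BJ)/def2-SVP in the gas phase. The level after that brings a 10.6 kcal/mol barrier in electronic energy above the separated molecules at PBE0-D3(BJ)/def2-SVP//B3LYP-D3(BJ)/def2-SVP in the gas phase. The closing single point comes to a 14.5 kcal/mol barrier in electronic energy above the separated molecules at ωB97M-V/def2-TZVP//B3LYP-D3(BJ)/def2-SVP in the gas phase.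

Now the energy between the two sides of the step, taken in the same order of levels. The computed value on the geometry's own terms is a -40.2 kcal/mol reaction energy in electronic energy between the separate, relaxed molecules of the two sides at B3LYP-D3(BJ)/def2-SVP in the gas phase. The opening single point returns a -39.1 kcal/mol reaction energy in electronic energy between the separate, relaxed molecules of the two sides at B3LYP/6-31G(d)//B3LYP-D3(BJ)/def2-SVP in the gas phase. The next one returns a -34.6 kcal/mol reaction energy in electronic energy between the separate, relaxed molecules of the two sides at B3LYP-D3(BJ)/def2-TZVP//B3LYP-D3(BJ)/def2-SVP in the gas phase. The level after that yields a -47.8 kcal/mol reaction energy in electronic energy between the separate, relaxed molecules of the two sides at PBE0-D3(BJ)/def2-SVP//B3LYP-D3(BJ)/def2-SVP in the gas phase. The closing single point gives a -40.8 kcal/mol reaction energy in electronic energy between the separate, relaxed molecules of the two sides at ωB97M-V/def2-TZVP//B3LYP-D3(BJ)/def2-SVP in the gas phase.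

That leaves the distance of each single-point barrier from the geometry's own level. Set against B3LYP-D3(BJ)/def2-SVP, B3LYP/6-31G(d)//B3LYP-D3(BJ)/def2-SVP raises the barrier, counted from the separated molecules, by 2.0 kcal/mol, both in electronic energy in the gas phase. Next in the order, set against B3LYP-D3(BJ)/def2-SVP, B3LYP-D3(BJ)/def2-TZVP//B3LYP-D3(BJ)/def2-SVP raises the barrier, counted from the separated molecules, by 1.3 kcal/mol, both in electronic energy in the gas phase. For the level after that, set against B3LYP-D3(BJ)/def2-SVP, PBE0-D3(BJ)/def2-SVP//B3LYP-D3(BJ)/def2-SVP lowers the barrier, counted from the separated molecules, by 2.1 kcal/mol, both in electronic energy in the gas phase. Closing the series, set against B3LYP-D3(BJ)/def2-SVP, ωB97M-V/def2-TZVP//B3LYP-D3(BJ)/def2-SVP raises the barrier, counted from the separated molecules, by 1.8 kcal/mol, both in electronic energy in the gas phase.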